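`CC[S:4]([CH2:7][CH3:2])=[N:1]C(=O)c1cccc(C#N)c1`

H2-N1 to make, H2-C2 and C7-S4 to break, in this reaction: `CC[S:4]([CH2:7][CH3:2])=[N:1]C(=O)c1cccc(C#N)c1>>[CH2:2]=[CH2:7].CC[S:4][NH:1]C(=O)c1cccc(C#N)c1`. The step drawn here, read from left to right, is a syn elimination of a sulfilimine over five centres, the nitrogen taking the beta hydrogen, giving an alkene and a sulfenamide.

One molecule stands on the left and two on the right. The sulfilimine has S4 at its centre, and S4 bears three partners: N1 through a double bond, the ethyl group made of C7 and C2, and a second ethyl group with no labels on it. C7 is the methylene carbon bonded to S4. C2 is the methyl carbon bonded to C7, and H2 is one of its three hydrogens. N1 has two neighbours and no hydrogen: S4 and the carbonyl carbon of a benzoyl group. The benzene ring of that group carries a cyano group meta to the carbonyl carbon. Read along the bonds, the named atoms make a chain H2, C2, C7, S4, N1, and the new H2-N1 bond joins the two ends of that chain. On the right, ethene is new: C2-C7 rises to a double bond, and C2 and C7 each bear two hydrogens. In the sulfenamide, S4 now bears the unlabelled ethyl group and a single bond to N1, and N1 bears S4, the former H2 and the carbonyl carbon.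

Both barriers count from the reactant at its lowest located minimum, at B3LYP-D3(BJ)/def2-SVP in the gas phase, with geometries and harmonic frequencies of that level; in this class one molecule passes through the saddle point. No vibration is ever at rest; what all of them keep at absolute zero is the zero-point energy, and its change enters the barrier. This step has an electronic barrier of 26.7 kcal/mol; with zero-point energy it stands at 22.7 kcal/mol: a correction of -4.0 kcal/mol. In the 95 steps counted for this class the median correction is -3.7 kcal/mol, four in five from -3.9 kcal/mol to -3.5 kcal/mol; this step's correction lies under that range. To estimate a further step of this class, take 3.7 kcal/mol off its electronic barrier and expect to be within 0.2 kcal/mol, as for at least four in five counted steps. Checked on this step itself: 23.0 kcal/mol from the rule, 22.7 kcal/mol from the calculation, a distance of 0.3 kcal/mol, outside the margin. This step's electronic barrier is better taken from ωB97M-V/def2-TZVP, which on the same geometries gives 36.9 kcal/mol.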